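`CC(=O)[C:8]([CH:6]=[CH2:9])=[CH2:5].COC(=O)C[CH:7]=[O:1]`

Notes to self. Ring first: six atoms, C5, C8, C6, C9, C7 and O1, are where the bonds change at the saddle point of `CC(=O)[C:8]([CH:6]=[CH2:9])=[CH2:5].COC(=O)C[CH:7]=[O:1]>>COC(=O)C[C@@H:7]1[CH2:9][CH:6]=[C:8](C(C)=O)[CH2:5][O:1]1`. The saddle point has the endo shape.

Reading the drawing around that ring: C5 and C9 are the two ends of the diene, with the acetyl group on C8. C7 and O1 are the carbon and oxygen of the aldehyde group, and the carbon chain with the ester group stays on C7. Two bonds form: C9-C7 and C5-O1. C6-C8 rises to a double bond. C9-C6 drops to a single bond, and so do C8-C5 and C7-O1. The drawn product is a six-membered ring with one oxygen in it.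

The step drawn here, read from left to right, is a hetero-Diels-Alder reaction of a diene with a heterodienophile.

The saddle point and the minima on both sides were optimised at B3LYP-D3(BJ)/def2-SVP, and every other level here is a single point on those geometries. Open questions for later me: how high is the barrier at the level of the optimisation? What does each other level give for this saddle point? And how far does each value lie from the first one?

Unless the sentence names something else, read every energy as electronic energy at B3LYP-D3(BJ)/def2-SVP in the gas phase and every barrier as measured from the separated molecules.

The level of the optimisation has a barrier of 12.1 kcal/mol in electronic energy above the separated molecules at B3LYP-D3(BJ)/def2-SVP in the gas phase. What about the other level with this basis set? It comes to a barrier of 21.4 kcal/mol in electronic energy above the separated molecules at B3LYP/def2-SVP//B3LYP-D3(BJ)/def2-SVP in the gas phase. And with the functional kept and the basis set changed? That calculation arrives at a barrier of 15.9 kcal/mol in electronic energy above the separated molecules at B3LYP-D3(BJ)/def2-TZVP//B3LYP-D3(BJ)/def2-SVP in the gas phase. Now hold that second basis set and change the functional, twice. One of these single points yields a barrier of 12.5 kcal/mol in electronic energy above the separated molecules at PBE0-D3(BJ)/def2-TZVP//B3LYP-D3(BJ)/def2-SVP in the gas phase. The other yields a barrier of 18.9 kcal/mol in electronic energy above the separated molecules at ωB97X-D/def2-TZVP//B3LYP-D3(BJ)/def2-SVP in the gas phase.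

Now the other end of the path, from the two separate molecules to the ring. What does each level give there? Taking the levels in the same order, the level of the optimisation has a reaction energy of -34.5 kcal/mol in electronic energy between the separate, relaxed molecules of the two sides at B3LYP-D3(BJ)/def2-SVP in the gas phase. Next comes a reaction energy of -28.6 kcal/mol in electronic energy between the separate, relaxed molecules of the two sides at B3LYP/def2-SVP//B3LYP-D3(BJ)/def2-SVP in the gas phase. The changed basis set brings a reaction energy of -27.9 kcal/mol in electronic energy between the separate, relaxed molecules of the two sides at B3LYP-D3(BJ)/def2-TZVP//B3LYP-D3(BJ)/def2-SVP in the gas phase. The last two entries are a reaction energy of -38.2 kcal/mol in electronic energy between the separate, relaxed molecules of the two sides at PBE0-D3(BJ)/def2-TZVP//B3LYP-D3(BJ)/def2-SVP in the gas phase and a reaction energy of -33.9 kcal/mol in electronic energy between the separate, relaxed molecules of the two sides at ωB97X-D/def2-TZVP//B3LYP-D3(BJ)/def2-SVP in the gas phase.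

Back to the barrier, for the distance of each level from the first value, level by level in that order. For the level that shares the basis set, with B3LYP-D3(BJ)/def2-SVP as the reference, B3LYP/def2-SVP//B3LYP-D3(BJ)/def2-SVP gives a barrier, counted from the separated molecules, that is 9.3 kcal/mol higher, in electronic energy in the gas phase. Turning to the second basis set, with B3LYP-D3(BJ)/def2-SVP as the reference, B3LYP-D3(BJ)/def2-TZVP//B3LYP-D3(BJ)/def2-SVP gives a barrier, counted from the separated molecules, that is 3.8 kcal/mol higher, in electronic energy in the gas phase. On to the next functional: with B3LYP-D3(BJ)/def2-SVP as the reference, PBE0-D3(BJ)/def2-TZVP//B3LYP-D3(BJ)/def2-SVP moves the barrier, counted from the separated molecules, by no more than 0.4 kcal/mol, in electronic energy in the gas phase: the two values count as about the same. And for the last of the four, with B3LYP-D3(BJ)/def2-SVP as the reference, ωB97X-D/def2-TZVP//B3LYP-D3(BJ)/def2-SVP gives a barrier, counted from the separated molecules, that is 6.8 kcal/mol higher, in electronic energy in the gas phase.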